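What barrier does the step `[C@H]12C([C@@H]([C@]([C@@H](C2)O)(C)[OH:7])C1)(C)C.n1(c[n+:4](cc1)[C:9](=O)C)C.CC([C:3]([O-:8])=O)C>>C1[C@H]([C@@]([O:7][C:9](C)=O)([C@@H]2C([C@H]1C2)(C)C)C)O.C(C)(C)[C:3]([OH:8])=O.c1n(c[n:4]c1)C` face, and how long are O7-C9 and O7-H7 at its transition state?

The forecaster thought that the tertiary oxygen O7 would attack the activated carbonyl carbon C9 of the acetyl methylimidazolium while the isobutyrate oxygen O8 removed H7. It reasoned that the cation was a very strong electrophile because its nitrogen lone pair was tied up in the ring. The forecaster argued that a bare carboxylate in the gas phase would be a strong base. It reasoned that the tight ion pair would stabilise the reactants considerably, and that the step would have to spend part of this Coulomb stabilisation as charge was neutralised. The forecaster expected the loss of charge to drive the reaction strongly downhill. It reasoned that O7 was flanked by a methyl group and the bridged ring frame, and that this would make approach to C9 costly. The forecaster pictured O7-C9 as long but well developed at the transition state. It reasoned that a neutral alcohol was a poor nucleophile, so attack should need substantial proton removal. It expected O7-H7 to be clearly stretched at the transition state. The forecaster had the drawings, the changing bonds, the method and what was asked, and no number.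

What happens here is an acyl transfer from an acyl imidazolium ion to an alcohol, with a carboxylate taking the proton.

The substrate bears O7 and H7 on a ring carbon that also holds a methyl group, and the neighbouring ring carbon holds a second hydroxyl group. In the acetyl methylimidazolium, C9 is the carbonyl carbon of the acetyl group and is bonded to N4 of the cationic ring. In the isobutyrate, O8 is a carboxylate oxygen on C3. As drawn, O7-C9 and H7-O8 form, while C9-N4 and O7-H7 break. In the products the acetyl group is bonded to O7, the acid carries the former H7 on O8, and N4 belongs to neutral methylimidazole.

Behind the geometries and energies stands OrbMol v2, which is a neural network potential. The potential stands in for ωB97M-V/def2-TZVPD. A small network trained on like steps at the potential's target DFT level corrected the electronic energies. Barriers are counted from the path's first minimum, in gas-phase electronic energy; at the reactant end the molecules form a single complex.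

The energy balance of the step stands at a reaction energy that comes to -11.4 kcal/mol from the first minimum to the last, with the products together as one complex. The climb comes out as an activation barrier of 17.0 kcal/mol. The blind forecast of 13.0 kcal/mol for the barrier was 4.0 kcal/mol too low. Just one starting arrangement and conformer of the partners was followed.

Now the changing bonds. Bond orders are Wiberg values, taken from GFN2-xTB. The bond to the leaving nitrogen shows C9-N4 of length 1.46 Å at the path's start and C9-N4 measuring 1.53 Å at the transition state. The same picture carries a C9-N4 bond order of 0.79.

On the oxygen that receives the proton, the calculation returns H7-O8 measuring 0.98 Å at the product end of the path and H7-O8 measuring 1.11 Å in the transition state. That oxygen carries an H7-O8 bond order of 0.56 and a C3-O8 bond order of 1.29.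

The new bond to the acetyl carbon carries an O7-C9 bond order of 0.43. Its lengths are O7-C9 measuring 1.36 Å at the path's end and O7-C9 measuring 1.85 Å at the transition state. The guess of 1.80 Å for O7-C9 lay 0.05 Å too short.

The oxygen-hydrogen bond of the substrate carries an O7-H7 bond order of 0.26. The optimised structures give an O7-H7 length of 0.99 Å at the start of the path and O7-H7 measuring 1.33 Å in the transition state. The guess of 1.20 Å for O7-H7 was 0.13 Å too short. Zero-point energy is not part of the electronic energies, while a hydrogen moves in this step. Not drawn is a hydrogen bond at all three points, from a hydroxyl hydrogen that stays on its atom to an oxygen (one bond from C3). At the end of this path the imidazole has left the carbon; a shallow tetrahedral adduct on the way is not ruled out at the reference level.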